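At the reactant end of the path, all that can be trusted is what is drawn, and the drawing is where a sceptic begins. One partner is the ketene `O=[C:2]=[C:9](Cl)Cl`. Its C2 carries an oxygen by a double bond and is joined by a second double bond to C9, which bears both chlorines. The other partner is the aldehyde `[O:4]=[CH:7]C1OCCO1`, in which C7 carries O4 by a double bond. The aldehyde group hangs on a five-membered ring that holds two oxygens.

What has to happen can be read from the product, `O=[C:2]1[O:4][C@@H:7](C2OCCO2)[C:9]1(Cl)Cl`. The product holds a four-membered ring. Its members are C2, C9, C7 and O4, and C2 still carries its own oxygen by a double bond. With labels on the reacting atoms, the reaction is `O=[C:2]=[C:9](Cl)Cl.C1COC([CH:7]=[O:4])O1>>O=[C:2]1[C:9](Cl)(Cl)[C@H:7](C2OCCO2)[O:4]1`. Two bonds form: C9-C7 and C2-O4. C9-C2 drops to a single bond, and C7-O4 drops to a single bond.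

A drawing fixes which atoms end up joined; it gives neither a height nor a timing. So three things have to be known. How high is the barrier between these two ends? Where on the path does the transition state lie? And do C9-C7 and C2-O4 change together, or one after the other?

No figure means anything until its terms are pinned down: barriers are counted from the complex of the two partners; unless something else is named they are given in electronic energy, in the gas phase, at B3LYP-D3(BJ)/def2-SVP. A claim about a bond needs a yardstick as well: bond orders are Wiberg bond orders in the IAO basis and charges are IAO charges.

Take the position of the transition state, then. The transition state lies at 33% of the stretch of the path in which the bonds change. Judged by how far the bond changes have come, the transition state is central. A statement like that deserves inspection in the molecule itself: how close do C9 and C7 stand at that place, and how much of a bond joins C2 and O4? Along the computed path, at 33% of the stretch of the path in which the bonds change the electronic energy at B3LYP-D3(BJ)/def2-SVP in the gas phase is 19.8 kcal/mol above the complex of the two partners, with C9-C7 at 2.60 Å (bond order 0.24), C2-O4 at 1.56 Å (0.65). Which of the two new bonds has come further there? At the transition state, C9-C7 is less advanced than C2-O4.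

Now the height, and a sceptic wants it from two methods. The calculation assigns the step a barrier of 19.8 kcal/mol in electronic energy above the complex of the two partners at B3LYP-D3(BJ)/def2-SVP in the gas phase. Beside it stands a barrier of 23.3 kcal/mol in electronic energy above the complex of the two partners at ωB97M-V/def2-TZVP//B3LYP-D3(BJ)/def2-SVP in the gas phase.

Past the top of the climb, the same two bonds are what to look at next, with the same two questions put to them: what separates the atoms, and what bond order joins them? Next comes this place on the path: at 75% of the stretch of the path in which the bonds change the electronic energy at B3LYP-D3(BJ)/def2-SVP in the gas phase is 9.7 kcal/mol above the complex of the two partners, with C9-C7 at 2.06 Å (bond order 0.68), C2-O4 at 1.39 Å (0.93).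

One matter remains, and a single place on the path cannot settle it. Does anything interrupt the way to the product? The path runs in one stage. Within that path, do the two new bonds change together, or one after the other? To decide, each bond has to be followed on its own, to the place where its change stands at the midpoint. C2-O4 is half changed at 28% of the stretch of the path in which the bonds change, and C9-C7 is half changed at 57% of that stretch. Along the path C9-C7 lags behind C2-O4.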